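`C[c:10]1[n:7][cH:2][cH:4][n:6][n:11]1.CC(=O)N[C:1](C)=[CH2:3]>>CC(=O)N[C@@:1]1(C)[C@@H:4]2[CH:2]=[N:7][C@@:10](C)([N:11]=[N:6]2)[CH2:3]1`

`C[c:10]1[n:7][cH:2][cH:4][n:6][n:11]1.C[C:1](C)=[CH2:3]>>C[C@:10]12[N:7]=[CH:2][C@H:4]([N:6]=[N:11]1)[C:1](C)(C)[CH2:3]2`

As drawn, from left to right, either reaction is a Diels-Alder reaction of an azine with an alkene or allene.

One group differs between the two alkenes: C1 bears an acetamido group in the acetamido member and a methyl group in the methyl member. The other molecule in both reactions is a triazine ring of six atoms, with nitrogen at N6, N7 and N11, carbon at C2, C4 and C10, and a methyl group on C10. C10 and C4 stand opposite each other in that ring. Each alkene has its double bond between C1 and C3; C3 is a methylene end, and C1 also carries one methyl group common to both members. The changed group sits directly on C1, an atom that receives a new bond; in the acetamido member its nitrogen is the atom joined to C1. In both reactions two bonds form, C10-C3 and C4-C1, and no bond breaks. C3-C1 drops to a single bond, while N11-N6 and N7-C2 each rise to a double bond. C10-N11, N6-C4, C10-N7 and C2-C4 each drop to a single bond. Each product is a bridged bicycle: bridgeheads C10 and C4 are linked by three bridges of two atoms, N11-N6, N7-C2 and C3-C1, and all three ring nitrogens remain.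

Electronic energy and the level B3LYP-D3(BJ)/def2-SVP hold for every barrier here; no lower barrier is named where the two lie within 1.0 kcal/mol; both media are asked on one set of geometries, optimised in the gas phase; the zero of both barriers is the separated molecules. In the gas phase the barrier is 15.3 kcal/mol for the acetamido member and 17.6 kcal/mol for the methyl member: the acetamido member has the lower one, by 2.3 kcal/mol. The acetamido member's barrier stands at 16.1 kcal/mol and the methyl member's at 17.7 kcal/mol in a conductor-like polarizable continuum model of toluene; between the two lies a gap of 1.6 kcal/mol, the acetamido member being the lower. With the change of medium the acetamido member's barrier moves by +0.8 kcal/mol and the methyl member's by +0.1 kcal/mol; the methyl member's barrier less the acetamido member's makes a gap of +2.3 kcal/mol before the change and of +1.6 kcal/mol after, a move of 0.7 kcal/mol. With 406 pairs of 314 reactions of this class counted, the median size of a barrier's move is 0.5 kcal/mol, that of a gap's move 0.3 kcal/mol; 0.7 kcal/mol or less holds for eight of ten gaps; the order that is called in the gas phase, in 254 pairs, stands in the conductor-like model of toluene in 222, is turned round in none and is too close to call in 32; this pair is one of those counted. As for a further pair of this class, the gap in the conductor-like model of toluene is usually found within 0.7 kcal/mol of the gap in the gas phase; a barrier by itself moves by 0.5 kcal/mol in the median, more than a gap (0.3 kcal/mol) but less than twice as far; these numbers are on the change of medium alone, not on how true the continuum model is. For this pair the gap's move is 0.7 kcal/mol: within the 0.7 kcal/mol of eight in ten; the pair's order holds: the acetamido member has the lower barrier in the gas phase and in the conductor-like model of toluene.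

How often such an estimate holds was counted on some computed cases of the class; for further cases it may hold less often.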